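The forecaster could see the drawn structures, the bonds that change, the level and the medium; it could see no calculated number. The reaction as drawn is `CO/[C:1](N)=[C:9](\[NH2:7])[CH:6](C)C>>CO[C:1](N)([C-:9]=[NH2+:7])[CH:6](C)C`. On the left, C1 carries a methoxy group and an amino group and is double-bonded to C9, which carries the nitrogen N7 and the isopropyl carbon C6. On the right, C6 is bonded to C1, C9 carries a formal negative charge and N7 a formal positive charge. C6-C1 forms and C6-C9 breaks, while C9-C1 drops to a single bond and C9-N7 rises to a double bond.

The forecaster reasoned that C1 would offer no empty orbital to the incoming group. It reasoned that the isopropyl carbon would have to attack an unwilling carbon. The forecaster expected the charge-separated product to lie far above the neutral reactant, with no true acceptor for the negative charge at C9. It concluded that the barrier would go with that climb. The forecaster pictured C6 bridging C1 and C9 with partial bonds to both. It reasoned that a product so high in energy should give a transition state resembling the product. The forecaster expected C6-C1 to come out slightly shorter than C6-C9. The forecaster concluded that the transition state would be late.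

Now for the calculated energies, where the level is ωB97M-V/def2-TZVP//B3LYP-D3(BJ)/def2-SVP in the gas phase and the energies are given in electronic energy, unless something else is named; a barrier is counted from the minimum at the reactant end of the path. The step carries a reaction energy of 31.6 kcal/mol in electronic energy between the minima at the two ends of the path at ωB97M-V/def2-TZVP//B3LYP-D3(BJ)/def2-SVP in the gas phase. For the climb itself, the calculation gives a barrier in electronic energy above the minimum at the reactant end of the path at ωB97M-V/def2-TZVP//B3LYP-D3(BJ)/def2-SVP in the gas phase that comes to 64.9 kcal/mol. The blind forecast of 55.0 kcal/mol for the barrier in electronic energy above the minimum at the reactant end of the path at ωB97M-V/def2-TZVP//B3LYP-D3(BJ)/def2-SVP in the gas phase lies 9.9 kcal/mol under the calculated value.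

Next comes the geometry of the crossing. The saddle point has a single imaginary frequency of 360i cm-1. The new bond settles at C6-C1 measuring 1.57 Å at the product end of the path. On the way there, the optimised structure has C6-C1 measuring 2.10 Å at the transition state. The forecast of 1.95 Å for C6-C1 is 0.15 Å shorter than the calculated value and counts as a hit. The old bond opens with C6-C9 measuring 1.52 Å at the reactant end of the path. At the saddle point the calculation has C6-C9 measuring 2.12 Å at the transition state. The forecast of 2.05 Å for C6-C9 is 0.07 Å shorter than the calculated value and counts as a hit. C6-C1 at the transition state, 2.10 Å, and C6-C9, 2.12 Å, are about the same.

Distances alone leave the electrons out of the account, and for those the charges are IAO charges and the bond orders are of Wiberg's kind, in the IAO basis, at B3LYP-D3(BJ)/def2-SVP. The saddle point has C6-C1 with a bond order of 0.40 at the transition state and C6-C9 with a bond order of 0.35. The other two changing bonds appear as C9-N7 with a bond order of 1.34 and C9-C1 with a bond order of 1.25. On the atoms, the carbon that ends up with the formal negative charge has -0.07 e on C9 at the reactant end of the path and -0.26 e on C9 at the transition state. Its partner in the old double bond has 0.28 e on C1 at the reactant end of the path and 0.33 e on C1 at the transition state. The migrating carbon has -0.09 e on C6 at the reactant end of the path and -0.12 e on C6 at the transition state.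

The motion over the saddle can be read as well: C6-C1 makes up 31% of the stretching of the two forming and breaking bonds in the imaginary mode, while C6-C9 makes up 69% of the stretching of the two forming and breaking bonds in the imaginary mode. Along the path the bonds change in one stage. C6-C1 has made 42% of its change in bond order at the transition state, and C6-C9 has made 65% of its change in bond order.

Where on the path does the saddle point stand? The two forming and breaking bonds have made 53% of their change in bond order on average. The blind forecast that the transition state would be late does not hold: the saddle point is central.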